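What can be read off the drawing before any number is asked for? The reactant `C=[N:8][CH:9]1OC[CH2:7][O:1]1` is a five-membered ring with two oxygen atoms. C9 sits between these two oxygens, O1 being one of them, and carries N8 outside the ring. N8 is doubly bonded to a terminal methylene group. C7 is a ring methylene carbon, bonded to O1 on one side and to the other ring methylene on the other. The product `C=[N:8][CH2:7]CO[CH:9]=[O:1]` is an open chain. There C7 is bonded to N8, C9 is a formyl carbon doubly bonded to O1, and the second ring oxygen links C9 to the two-carbon chain.

Which bonds have to change between the two drawings? C7-N8 forms. C7-O1 breaks, and C9-N8 breaks. C9-O1 rises to a double bond. The four atoms N8, C9, O1 and C7 make up a four-membered ring of reacting atoms at the saddle point.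

What would one expect from this alone? The forecaster reasoned that the lone pairs of the two oxygens on C9 would push into the breaking C9-N8 bond, so that the loss of nitrogen should look like the heterolysis of an acetal. It reasoned that N8 would then attack C7 from the back side of C7-O1. The forecaster concluded that C9-N8 should be the more advanced of the two breaking bonds, and that C7-O1 should be only partly broken and the less stretched. On the energy, the forecaster argued that a four-centre shift overlaps poorly, that the charge separation would go unstabilised in the gas phase, and that the imine nitrogen should be a weak leaving group.

How long are the three bonds at the saddle point? The calculation gives C7-N8 at 2.19 Å and C7-O1 at 2.26 Å and C9-N8 at 1.48 Å at the transition state. On the ring carbon-oxygen distance: the forecast of 2.02 Å for C7-O1 was 0.24 Å too short. On the distance from the acetal carbon to nitrogen: the forecast of 2.18 Å for C9-N8 was 0.70 Å too long.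

A length alone does not say how much bonding is left, and a second gauge is needed. For what comes next, the bond orders are of Wiberg's kind, in the IAO basis and the charges are IAO charges, at B3LYP-D3(BJ)/def2-SVP on the data set's geometries. By that gauge the bond order of C7-O1 at the transition state, 0.37, is smaller than that of C9-N8, 0.87. The calculation also finds C7-N8 with a bond order of 0.37 at the transition state and C9-O1 with a bond order of 1.21. How far has each bond come between the two drawings? By the computed bond orders, C7-O1 has made 62% of its change in bond order, and C9-N8 has made 13% of its change in bond order. For the new bond, C7-N8 has made 36% of its change in bond order. On the two bonds at C7: at the transition state, C7-O1 is further along than C7-N8. On the two breaking bonds: the blind forecast that C9-N8 would be further along than C7-O1 at the transition state does not hold: at the transition state, C9-N8 is less advanced than C7-O1.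

Where does the saddle point stand between the two sides? By the calculation, the three forming and breaking bonds have made 37% of their change in bond order on average at the transition state, and this is an early transition state.

Is charge piled up on the reacting atoms? The calculation shows O1 with a charge of -0.56 e at the transition state and C9 with a charge of 0.37 e, beside N8 with a charge of -0.17 e.

Only now does the height of the barrier come up, and a convention has to be fixed beforehand. Here barriers are counted from the reactant as the data set optimised it on its own; unless something else is named they are given in electronic energy, in the gas phase, at B3LYP-D3/TZVP. The RGD1 data set reports no path followed from this saddle point at a DFT level; it assigned the saddle point to this reaction with a trained classifier; the energies, at B3LYP-D3/TZVP, are the set's own, and the bond orders and charges are ours, at B3LYP-D3(BJ)/def2-SVP on the set's geometries. The calculation gives a barrier in electronic energy at B3LYP-D3/TZVP in the gas phase (above the reactant as the data set optimised it on its own) that comes to 66.2 kcal/mol. On that height: the blind forecast of 47.0 kcal/mol for the barrier in electronic energy at B3LYP-D3/TZVP in the gas phase (above the reactant as the data set optimised it on its own) was 19.2 kcal/mol too low. How do the two sides compare? The calculation gives a -17.6 kcal/mol reaction energy in electronic energy at B3LYP-D3/TZVP in the gas phase (between the molecules of the two sides, each as the data set optimised it on its own). For the way back the calculation gives a reverse barrier of 83.8 kcal/mol in electronic energy at B3LYP-D3/TZVP in the gas phase (above the product as the data set optimised it on its own).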